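`C[Si:7](C)(C)[O:8]/[CH:2]=[CH:4]\[CH:9]=[N:6]\C1CC1`

On the left-hand side a trimethylsilyl group sits on O8, and a cyclopropyl ring sits on N6, the nitrogen at the other end of the chain: `C[Si:7](C)(C)[O:8]/[CH:2]=[CH:4]\[CH:9]=[N:6]\C1CC1>>C[Si:7](C)(C)[N:6](C1CC1)/[CH:9]=[CH:4]\[CH:2]=[O:8]`. As drawn, from left to right, this step is a 1,5-shift of a silyl group from oxygen to nitrogen.

What do you have on the left? A silyl enol ether and an imine in one molecule: O8 is bonded to silicon and to C2, C2 and C4 share a double bond, and C9 and N6 share another. And on the right? An enamine and an aldehyde in one molecule, with silicon on N6 and with O8 as the aldehyde oxygen on C2.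

Which bond is new on the product side? N6-Si7 forms. Which one is gone? O8-Si7 breaks. Now compare the two drawings along the chain between those atoms. C2-O8 rises to a double bond, and C4-C2 drops to a single bond. C9-C4 rises to a double bond, and N6-C9 drops to a single bond.

What sits at the reacting atoms? Si7 bears its three methyl groups, and the cyclopropyl ring is the one substituent of N6 outside the chain. C2 and C9, the chain atoms bonded to O8 and N6, each carry one hydrogen.

A single level serves throughout, B3LYP-D3(BJ)/def2-SVP in the gas phase, for geometries and harmonic frequencies too; in this class one molecule becomes another; for both reaction energies the reactant side's energy is taken off the product side's: a difference between the reactant and the product, each at its lowest located minimum; 298.15 K, every species an ideal gas at 1 atm. In electronic energy the reaction energy is 1.9 kcal/mol, in free energy 5.2 kcal/mol: this step's correction comes to +3.3 kcal/mol. Zero-point energy and thermal enthalpy give +0.6 kcal/mol of the correction, the entropy term +2.7 kcal/mol. Over 14,077 computed steps of every class in which one molecule becomes another (up to 26 non-hydrogen atoms), 0.0 kcal/mol is the median correction, and from -1.7 kcal/mol to +2.8 kcal/mol lie four in five; for a step whose class is not counted, that gives: the electronic reaction energy as it stands, margin 2.8 kcal/mol. Among 66 counted steps of this class the median correction is +1.4 kcal/mol; +0.3 kcal/mol to +2.5 kcal/mol holds four in five; the step told here stands over that range. For a further step of the class: add 1.4 kcal/mol to its electronic reaction energy to obtain the one in free energy; margin 1.1 kcal/mol, as far as that range reaches from the median; the two margins come from how far the corrections scatter; the error of the level itself is in neither. Worked on this step, the rule by the count of molecules keeps 1.9 kcal/mol; computed: 5.2 kcal/mol; 3.3 kcal/mol apart, outside the count's margin of 2.8 kcal/mol. By the class's rule the estimate is 1.9 kcal/mol plus 1.4 kcal/mol, or 3.3 kcal/mol: a gap of 1.9 kcal/mol to the computed 5.2 kcal/mol, outside that rule's margin of 1.1 kcal/mol; the nearer estimate is the class's.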